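`C[C:7]#[N+:9][O-:3].CCO[C:8]#[CH:1]`

Look at what sits on the reacting atoms. C7 carries a methyl group and is joined by a triple bond to N9, which carries the formal positive charge. N9 is bonded to O3, which carries the formal negative charge. In the other molecule, C8 bears an ethoxy group, while C1 at the end of the triple bond bears one hydrogen.

Here is the step as drawn: `C[C:7]#[N+:9][O-:3].CCO[C:8]#[CH:1]>>CCO[c:8]1[o:3][n:9][c:7](C)[cH:1]1`.

The step drawn here, read from left to right, is a 1,3-dipolar cycloaddition of a nitrile oxide to an alkyne.

Which bonds must form? Two do, C7-C1 and O3-C8, and the product has a ring of five atoms.

How high should the barrier be? The forecaster reasoned that the ethoxy oxygen would raise the alkyne's highest occupied orbital. It reasoned that this should narrow the gap to the empty orbital of the dipole. It also thought that conjugation of the oxygen lone pair with the triple bond would stabilise the alkyne somewhat. The forecaster judged that the polarity match should favour the lower end of the usual range.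

And the energy of the whole step? The forecaster reasoned that two pi bonds would be traded for two new sigma bonds. It expected the high-energy triple bond to be consumed and the reaction to release energy.

Now for the calculation: the level is ωB97M-V/def2-TZVP//B3LYP-D3(BJ)/def2-SVP in the gas phase, the energies are given in electronic energy and a barrier is counted from the separated molecules, unless something else is named.

For this saddle point, the calculation gives a barrier of 13.5 kcal/mol in electronic energy above the separated molecules at ωB97M-V/def2-TZVP//B3LYP-D3(BJ)/def2-SVP in the gas phase.

The blind forecast of 12.0 kcal/mol for the barrier in electronic energy above the separated molecules at ωB97M-V/def2-TZVP//B3LYP-D3(BJ)/def2-SVP in the gas phase was 1.5 kcal/mol too low, which counts as a hit.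

What happens if you keep the geometries and change the level? The barrier in electronic energy above the separated molecules in the gas phase, always with the saddle point and the minima on both sides as optimised at B3LYP-D3(BJ)/def2-SVP, comes to 8.3 kcal/mol at B3LYP-D3(BJ)/def2-SVP, 12.0 kcal/mol at M06-2X/6-31G(d), 8.8 kcal/mol at PBE0-D3(BJ)/def2-SVP and 13.5 kcal/mol at ωB97M-V/def2-TZVP.

Take the shifts one at a time. Set against B3LYP-D3(BJ)/def2-SVP, M06-2X/6-31G(d)//B3LYP-D3(BJ)/def2-SVP raises the barrier, counted from the separated molecules, by 3.7 kcal/mol; both barriers are in electronic energy in the gas phase.

Next, set against B3LYP-D3(BJ)/def2-SVP, PBE0-D3(BJ)/def2-SVP//B3LYP-D3(BJ)/def2-SVP moves the barrier, counted from the separated molecules, by 0.5 kcal/mol: the two values count as about the same; both barriers are in electronic energy in the gas phase.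

So where does the step lead?

The path ends with a reaction energy that comes to -89.2 kcal/mol in electronic energy between the minima at the two ends of the path at ωB97M-V/def2-TZVP//B3LYP-D3(BJ)/def2-SVP in the gas phase.

You also find a reaction energy that comes to -83.6 kcal/mol in electronic energy between the minima at the two ends of the path at B3LYP-D3(BJ)/def2-SVP in the gas phase.

The calculation further has a reaction energy that comes to -93.9 kcal/mol in electronic energy between the separate, relaxed molecules of the two sides at ωB97M-V/def2-TZVP//B3LYP-D3(BJ)/def2-SVP in the gas phase.

The blind forecast of -70.0 kcal/mol for the reaction energy in electronic energy between the separate, relaxed molecules of the two sides at ωB97M-V/def2-TZVP//B3LYP-D3(BJ)/def2-SVP in the gas phase was 23.9 kcal/mol too high.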